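As drawn in `Clc1ccccc1[C:4](=[CH2:3])[N-:8][N+:7]#[C:9]c1ccccc1>>Clc1ccccc1[C:4]1=[N:8][N:7]=[C:9](c2ccccc2)[CH2:3]1`, C9 bears a phenyl group, and C4 bears a phenyl ring with a chlorine atom on the ring carbon next to the point of attachment. C3 is a methylene end with two hydrogens and no other group, and it is doubly bonded to C4. C9 is one of the two atoms that the new bond joins, and the chlorine-bearing ring sits one atom away from the other, C3. The reactant is an open chain of five atoms, C3, C4, N8, N7 and C9, with aryl rings as its only rings. N8 carries a formal negative charge and links C4 to N7; N7 carries a formal positive charge and is triply bonded to C9. The formal charges stand on neighbouring nitrogen atoms, and the chain ends are C3 and C9. In the one step drawn, these ends join as C9-C3 forms. C9-N7 drops to a double bond, C4-C3 drops to a single bond, and N8-C4 rises to a double bond. What is new in the product is a five-membered ring of those five atoms, free of formal charges, with C3 now a ring carbon joined to both C4 and C9. Of this reaction's class 34 reactions are computed by us and summarised on a card (the numbers of one class's reactions, counted together); each is, as drawn, a 1,5-electrocyclisation of an N-vinyl nitrile imine; without exception they start from an N-vinyl nitrile imine with phenyl on the nitrile carbon and a group on the vinyl carbon that bears nitrogen. At ωB97M-V/def2-TZVP//B3LYP-D3(BJ)/def2-SVP in the gas phase, all energies are electronic; a barrier counts from the minimum at the reactant end of the path. On the card the middle eight tenths of the barriers run from 11.8 kcal/mol to 14.4 kcal/mol, around a median of 13.3 kcal/mol. With each member left out in turn, the median of the others misses its barrier by 0.8 kcal/mol on the mean and comes within two kcal/mol for 91% of them. Without this reaction in the count the card's median, its estimate, is 13.3 kcal/mol. Computed, this reaction's barrier comes to 12.1 kcal/mol. Against the card's middle eight tenths this barrier lies inside the span. Estimate and calculation lie 1.2 kcal/mol apart, the estimate too high; on the mean the card errs by 0.8 kcal/mol, so this miss is the larger. At the saddle point, in eight of ten of the card's reactions C9-C3 measures between 2.39 Å and 2.45 Å; the card's estimate is 2.41 Å, the calculated length 2.43 Å.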